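`C[C:8]#[N+:6][C-:5](C)C.C[C:7](C)=[N:1]C(F)(F)F`

The one change sits on N1: that atom carries a trifluoromethyl group in `CC(C)=NC(F)(F)F` and a cyanomethyl group in `CC(C)=NCC#N`. Every other atom of the two reactions is the same, and the other reactant is `CC#[N+][C-](C)C` in both.

For the trifluoromethyl member the step as drawn is `C[C:8]#[N+:6][C-:5](C)C.C[C:7](C)=[N:1]C(F)(F)F>>C[C:8]1=[N:6][C:5](C)(C)[N:1](C(F)(F)F)[C:7]1(C)C`. Two bonds form, C8-C7 and C5-N1, while C7-N1 drops to a single bond and C8-N6 drops from a triple to a double bond. The varied group stands directly on an atom that gains a bond, and C7, the atom that gains the other new bond, is the neighbour of N1. In the products, `C[C:8]1=[N:6][C:5](C)(C)[N:1](C(F)(F)F)[C:7]1(C)C` and `C[C:8]1=[N:6][C:5](C)(C)[N:1](CC#N)[C:7]1(C)C`, the group still stands on N1, which now carries three bonds to carbon. C5 and C7 each keep two methyl groups.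

Two questions stand open at this point: how high is the barrier with each group, and what differs at the transition state?

The barrier comes up for an answer here. Here the level is ωB97M-V/def2-TZVP//B3LYP-D3(BJ)/def2-SVP in the gas phase, energies are told in electronic energy and a barrier is measured from the separated molecules, save where something else is named. From the cyanomethyl member to the trifluoromethyl member the barrier in electronic energy above the separated molecules at ωB97M-V/def2-TZVP//B3LYP-D3(BJ)/def2-SVP in the gas phase goes down by 6.0 kcal/mol, from 0.5 kcal/mol to -5.5 kcal/mol.

Now the transition states, beginning at the atom that carries the group. N1 gains C5-N1, the new bond that ends on the varied group's own atom. How long is that bond at the transition state? C5-N1 at the transition state of the cyanomethyl member, 2.64 Å, is shorter than that bond at the transition state of the trifluoromethyl member, 2.89 Å.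

C7 is the neighbour of N1, and C8-C7 is the other new bond. What is its length in each member? C8-C7 at the transition state of the trifluoromethyl member, 2.29 Å, is longer than that bond at the transition state of the cyanomethyl member, 2.15 Å.

Distance is one view of a forming bond. The other view here is its change in bond order, and bond orders are Wiberg bond orders in the IAO basis, at B3LYP-D3(BJ)/def2-SVP. How far have the two forming bonds come at the saddle point? The mean share of their change in bond order that the two forming bonds have made at the transition state of the trifluoromethyl member, 15%, is smaller than that at the transition state of the cyanomethyl member, 26%.

Where does that place the saddle point on the path? The transition state is early in both members.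

Which of the two new bonds has come further within each member? At the transition state of the trifluoromethyl member, C5-N1 is less advanced than C8-C7. At the transition state of the cyanomethyl member, C5-N1 is less advanced than C8-C7.

How evenly do the two bonds change? The synchronicity at the transition state of the trifluoromethyl member, 0.37, is smaller than that at the transition state of the cyanomethyl member, 0.59.

Where does the step end, once both bonds are made and the ring is closed? The reaction energy in electronic energy between the separate, relaxed molecules of the two sides at ωB97M-V/def2-TZVP//B3LYP-D3(BJ)/def2-SVP in the gas phase for the trifluoromethyl member, -70.5 kcal/mol, is lower than that for the cyanomethyl member, -67.8 kcal/mol.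

One pair of barrier values remains: the barrier in electronic energy above the separated molecules at B3LYP-D3(BJ)/def2-SVP in the gas phase for the trifluoromethyl member, -9.9 kcal/mol, is lower than that for the cyanomethyl member, -3.5 kcal/mol.

Does the barrier go along with the C8-C7 distance at the transition state?

In this pair the lower barrier in electronic energy above the separated molecules at ωB97M-V/def2-TZVP//B3LYP-D3(BJ)/def2-SVP in the gas phase goes with the longer C8-C7 distance at the transition state.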